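The dipole `[O-:4][N+:3]#[C:2]Br` is a chain of three atoms, C2, N3 and O4, with bromine on C2, a formal positive charge on N3 and a negative one on O4. Its partner `O=C1CCC[CH:7]=[C:9]1Cl` is a six-membered ring. There C9 bears chlorine and stands next to the carbonyl carbon, while C7 bears one hydrogen and a methylene neighbour.

Which bonds must change? C2-C9 forms and O4-C7 forms, so a new ring closes onto the old one, giving `O=C1CCC[C@H:7]2[O:4][N:3]=[C:2](Br)[C@@:9]12Cl`. C2-N3 drops to a double bond and C9-C7 drops to a single bond. At the saddle point the reacting atoms make a ring of five.

How high would one place the barrier from the structures alone? The forecaster reasoned that joining C2 to the carbon beside the carbonyl group should suit both partners electronically. It expected a penalty where C9 becomes a quaternary centre, and it thought that an internal alkene within a ring should react less readily than a terminal one. Bromine was expected to help slightly.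

How much energy should be released? The forecaster reasoned that turning two pi bonds into two sigma bonds should release much energy. It expected the lost conjugation of the enone and the fused bicycle to take some of that away.

A convention comes before any value: unless something else is named, an energy here is an electronic energy at ωB97M-V/def2-TZVP on geometries from B3LYP-D3(BJ)/def2-SVP in the gas phase, and a barrier is counted from the separated molecules. For the saddle point the calculation gives a barrier of 8.9 kcal/mol in electronic energy above the separated molecules at ωB97M-V/def2-TZVP//B3LYP-D3(BJ)/def2-SVP in the gas phase. The blind forecast of 16.0 kcal/mol for the barrier in electronic energy above the separated molecules at ωB97M-V/def2-TZVP//B3LYP-D3(BJ)/def2-SVP in the gas phase was 7.1 kcal/mol too high. On the product side, the blind forecast of -38.0 kcal/mol for the reaction energy in electronic energy between the separate, relaxed molecules of the two sides at ωB97M-V/def2-TZVP//B3LYP-D3(BJ)/def2-SVP in the gas phase was 13.2 kcal/mol too high.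

What does another kind of energy do to this value? Zero-point energy is the vibrational energy that a molecule keeps even in its lowest state. Going from electronic energy to electronic energy with zero-point energy at B3LYP-D3(BJ)/def2-SVP in the gas phase moves the barrier, counted from the separated molecules, by 0.5 kcal/mol, which counts as about the same. Going from electronic energy to enthalpy at B3LYP-D3(BJ)/def2-SVP in the gas phase moves the barrier, counted from the separated molecules, by 0.3 kcal/mol, which counts as about the same. The free energy comes next, with a barrier of 22.1 kcal/mol in free energy (harmonic, 1 atm) above the separated molecules at ωB97M-V/def2-TZVP//B3LYP-D3(BJ)/def2-SVP in the gas phase. With the low modes treated after Grimme one finds a barrier of 22.1 kcal/mol in free energy (low modes after Grimme, 1 atm) above the separated molecules at ωB97M-V/def2-TZVP//B3LYP-D3(BJ)/def2-SVP in the gas phase. The other standard state yields a barrier of 20.2 kcal/mol in free energy (harmonic, 1 M) above the separated molecules at ωB97M-V/def2-TZVP//B3LYP-D3(BJ)/def2-SVP in the gas phase.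

What do other levels give on the same geometries? Keeping the structures of the saddle point and of the minima on both sides as B3LYP-D3(BJ)/def2-SVP gave them, the barrier in electronic energy above the separated molecules in the gas phase is 4.4 kcal/mol at B3LYP-D3(BJ)/def2-SVP, 8.1 kcal/mol at M06-2X/6-31G(d), 12.5 kcal/mol at M06-2X/def2-TZVP and 8.9 kcal/mol at ωB97M-V/def2-TZVP.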